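What barrier, what lengths for the two bonds that form and break, and what position of the transition state belong to the step `CC(C)[c:5]1[cH:6]cc[c:3]([O:7][CH2:8][CH:4]=[CH2:1])[cH:2]1>>CC(C)[C:5]1=[CH:6]C=C[C:3](=[O:7])[C@H:2]1[CH2:1][CH:4]=[CH2:8]` on its boat path?

At the sight of these structures the forecaster reasoned that the ring would give up its aromatic stabilization on the way to the dienone. It expected a barrier above that of a simple aliphatic allyl vinyl ether for that reason.

The step drawn here, read from left to right, is a Claisen-type [3,3]-sigmatropic rearrangement of an allyl vinyl or allyl aryl ether, sulfide or amine.

The structures as drawn can be read atom by atom. The ether oxygen O7 is bonded to the ring carbon C3 and carries the allyl chain C8, C4 and C1, with C1 as its far end. The ring carbon C2 is bonded to C3 and to C5, and C5 bears the isopropyl group. In the product C2-C1 is a new bond and O7-C8 is broken. C3-O7 rises to a double bond, C8-C4 rises to a double bond, and C4-C1 drops to a single bond. In the ring of six carbons, C2-C3 and C5-C2 drop to single bonds and C6-C5 rises to a double bond. C2 keeps its hydrogen and is a stereocentre in the product. The six atoms C2, C3, O7, C8, C4 and C1 form the ring of the transition state. On this path they lie roughly as in the boat form of cyclohexane, not as in its chair form.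

The forecaster judged that the boat should cost more than the chair. It reasoned that eclipsing between the allyl fragment and the arene edge would raise the boat, and it expected a less favorable orbital alignment there as well. The isopropyl group on C5 should get in the way of C1 as it approaches C2, and that should add to the barrier. For the geometry, the forecaster pictured a somewhat dissociative transition state. The carbon-oxygen bond should be well stretched and the carbon-carbon bond should still be long. Both partial bonds were expected to exceed normal single bonds in length, and the boat was expected to be a bit looser than the chair. The forecaster judged that breaking and making would be roughly balanced. It expected the aromatic ring to be only partly disrupted, and it concluded that the transition state would be central.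

The height of the barrier comes next, and unless something else is named, an energy here is an electronic energy at ωB97M-V/def2-TZVP on geometries from B3LYP-D3(BJ)/def2-SVP in the gas phase and a barrier is counted from the reactant at its lowest located minimum. One set of structures, the saddle point and the minima on both sides as optimised at B3LYP-D3(BJ)/def2-SVP, gives a barrier in electronic energy above the reactant at its lowest located minimum in the gas phase of 37.6 kcal/mol at B3LYP-D3(BJ)/def2-SVP, 36.1 kcal/mol at B3LYP-D3(BJ)/6-31G(d), 46.1 kcal/mol at M06-2X/def2-TZVP, 39.6 kcal/mol at PBE0-D3(BJ)/def2-TZVP and 44.6 kcal/mol at ωB97M-V/def2-TZVP. The blind forecast of 38.0 kcal/mol for the barrier in electronic energy above the reactant at its lowest located minimum at ωB97M-V/def2-TZVP//B3LYP-D3(BJ)/def2-SVP in the gas phase lies 6.6 kcal/mol under the calculated value. Between the two ends of the step stands an 8.3 kcal/mol reaction energy between the reactant and the product, each at its lowest located minimum, in electronic energy at ωB97M-V/def2-TZVP//B3LYP-D3(BJ)/def2-SVP in the gas phase.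

The saddle point itself is characterised by a single imaginary frequency of 356i cm-1. C2-C1 makes up 53% of the stretching of the two forming and breaking bonds in the imaginary mode, and O7-C8 makes up 47% of the stretching of the two forming and breaking bonds in the imaginary mode.

Now the two bonds in turn. The new bond ends up with a C2-C1 distance of 1.57 Å at the product end of the path. The optimised saddle point has a C2-C1 distance of 2.27 Å at the transition state. The forecast of 2.25 Å for C2-C1 is 0.02 Å shorter than the calculated value and counts as a hit. The breaking bond sets out from an O7-C8 distance of 1.42 Å at the reactant end of the path. At the saddle point the structure shows an O7-C8 distance of 2.17 Å at the transition state. The forecast of 1.95 Å for O7-C8 is 0.22 Å shorter than the calculated value.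

What remains is the position of the saddle point on the path, and here by bond order is meant the Wiberg bond order in the IAO basis, by charge the IAO charge, at B3LYP-D3(BJ)/def2-SVP. The two bonds named above appear as C2-C1 with a bond order of 0.34 at the transition state and O7-C8 with a bond order of 0.27. The chain and the oxygen show C3-O7 with a bond order of 1.45, C8-C4 with a bond order of 1.52 and C4-C1 with a bond order of 1.43. The ring of six carbons shows C2-C3 with a bond order of 1.18, C5-C2 with a bond order of 1.25 and C6-C5 with a bond order of 1.53. On the oxygen the calculation assigns a charge of -0.33 e on O7 at the reactant end of the path and then a charge of -0.46 e on O7 at the transition state. Its former partner carries a charge of -0.04 e on C8 at the reactant end of the path and then a charge of -0.16 e on C8 at the transition state. Along the path the bonds change in one stage. C2-C1 stands at 36% of its change in bond order at the transition state, and O7-C8 stands at 72% of its change in bond order. By this measure breaking runs ahead of making, so the two are less balanced than the forecaster expected. The two forming and breaking bonds have made 54% of their change in bond order on average. The blind forecast that the transition state would be central holds: the saddle point is central.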